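On the left of `COc1ccc(/[C:5]([CH3:8])=[CH:6]/[C:2](C)=[O:1])cc1>>COc1ccc([C:5](=[CH2:8])/[CH:6]=[C:2](/C)[OH:1])cc1`, C5 carries a para-methoxyphenyl group and the methyl group C8, and a double bond joins it to C6, which bears one hydrogen atom. C2 stands next to C6, carries a methyl group of its own, and is joined to O1 by a double bond.

The step drawn here, read from left to right, is a [1,5] sigmatropic shift of hydrogen from a methyl group, cis to the carbonyl group, to the oxygen of an enone or enal, giving a dienol.

The reactant, `COc1ccc(/[C:5]([CH3:8])=[CH:6]/[C:2](C)=[O:1])cc1`, is an aryl-substituted enone and a methyl ketone. The product, `[CH2:8]=[C:5](/[CH:6]=[C:2](/C)[OH:1])c1ccc(OC)cc1`, is a dienol: an open chain of four carbons, C8, C5, C6 and C2, with a hydroxyl group on C2. Hydrogen H8 passes from C8 to O1. The H8-O1 bond is new on the product side and is the oxygen-hydrogen bond of that hydroxyl group. The H8-C8 bond is gone, and C8 ends as a methylene end with two hydrogen atoms. C8-C5 rises to a double bond, and C6-C2 rises to a double bond. C5-C6 drops to a single bond, and C2-O1 drops to a single bond. In the product, C5 is an inner carbon of the diene bearing the aryl ring, and C2 is the enol carbon bearing both its methyl group and O1.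

The comparison is of electronic energies in the gas phase; reaction energies are differences between the reactant and the product, each at its lowest located minimum; one set of geometries, optimised at B3LYP-D3(BJ)/def2-SVP, serves both levels. This step's reaction energy reads 7.5 kcal/mol at M06-2X/def2-TZVP and 9.1 kcal/mol at ωB97M-V/def2-TZVP; the shift is +1.6 kcal/mol. Over 153 counted steps of this class, the median shift is +1.8 kcal/mol and eight of ten fall between +1.5 kcal/mol and +2.0 kcal/mol; this step is among those counted and lies inside that span. On a further step of the class, the reaction energy at ωB97M-V/def2-TZVP is estimated as the one at M06-2X/def2-TZVP plus 1.8 kcal/mol, usually to within 0.3 kcal/mol, as far as that span reaches from the median; such a margin covers the move from one level to the other and says nothing of the error left at the second. On this step: 7.5 kcal/mol plus 1.8 kcal/mol gives 9.3 kcal/mol, where ωB97M-V/def2-TZVP gives 9.1 kcal/mol, a gap of 0.2 kcal/mol, inside the margin.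

How often such an estimate holds was counted on some computed cases of the class; for further cases it may hold less often.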